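`C[C:9](=[CH2:6])[CH2:3][B-:5](F)(F)[N+:1](C)=[CH2:8]`

How high is the barrier of this step, and how far does the number differ from one level of theory to another?

Let us begin with the ring of six atoms in which the bonds change at the saddle point: C3, B5, N1, C8, C6 and C9, in that order around the ring. The step as drawn is `C[C:9](=[CH2:6])[CH2:3][B-:5](F)(F)[N+:1](C)=[CH2:8]>>C[C:9]([CH2:6][CH2:8][N:1](C)[B:5](F)F)=[CH2:3]`. Read the left side atom by atom. B5 carries two fluorines and is joined to C3 and to N1, with a formal minus charge on boron and a formal plus charge on N1. N1 bears a methyl group and a double bond to the methylene end C8. C3 is joined to C9, which bears a methyl group and a double bond to the methylene end C6. Now read the right side. C6-C8 is a new bond and C3-B5 is lost. C9-C3 rises to a double bond, while C6-C9 and N1-C8 each drop to a single bond. The step drawn here, read from left to right, is a transfer of the allyl group from boron to the imine carbon within the adduct of an allylborane with an imine, over a ring of six, giving an aminoborane.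

At the saddle point, these six atoms lie roughly as in the chair form of cyclohexane. The saddle point and the minima on both sides were optimised at B3LYP-D3(BJ)/def2-SVP in gas phase, and every other level is a single point on those geometries. How high is the barrier at the level of the geometry, and what do the other levels give?

Here the level is B3LYP-D3(BJ)/def2-SVP in the gas phase, energies are told in electronic energy and a barrier is measured from the reactant at its lowest located minimum, save where something else is named. For this step the calculation arrives at a barrier of 4.0 kcal/mol in electronic energy above the reactant at its lowest located minimum at B3LYP-D3(BJ)/def2-SVP in the gas phase. The first single point brings a barrier of 5.2 kcal/mol in electronic energy above the reactant at its lowest located minimum at B3LYP/def2-SVP//B3LYP-D3(BJ)/def2-SVP in the gas phase. A change of basis set comes with a barrier of 3.5 kcal/mol in electronic energy above the reactant at its lowest located minimum at B3LYP-D3(BJ)/6-31G(d)//B3LYP-D3(BJ)/def2-SVP in the gas phase. The next single point yields a barrier of 6.3 kcal/mol in electronic energy above the reactant at its lowest located minimum at M06-2X/def2-TZVP//B3LYP-D3(BJ)/def2-SVP in the gas phase. The remaining level gives a barrier of 6.4 kcal/mol in electronic energy above the reactant at its lowest located minimum at ωB97X-D/def2-TZVP//B3LYP-D3(BJ)/def2-SVP in the gas phase.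

What separates the two minima? The level of the geometry has a reaction energy that comes to -23.5 kcal/mol in electronic energy between the reactant and the product, each at its lowest located minimum at B3LYP-D3(BJ)/def2-SVP in the gas phase. The first single point brings a reaction energy that comes to -24.1 kcal/mol in electronic energy between the reactant and the product, each at its lowest located minimum at B3LYP/def2-SVP//B3LYP-D3(BJ)/def2-SVP in the gas phase. Next stands a reaction energy that comes to -24.3 kcal/mol in electronic energy between the reactant and the product, each at its lowest located minimum at B3LYP-D3(BJ)/6-31G(d)//B3LYP-D3(BJ)/def2-SVP in the gas phase. After it comes a reaction energy that comes to -25.1 kcal/mol in electronic energy between the reactant and the product, each at its lowest located minimum at M06-2X/def2-TZVP//B3LYP-D3(BJ)/def2-SVP in the gas phase. The remaining level gives a reaction energy that comes to -26.2 kcal/mol in electronic energy between the reactant and the product, each at its lowest located minimum at ωB97X-D/def2-TZVP//B3LYP-D3(BJ)/def2-SVP in the gas phase.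

How far, then, does each barrier stand from the one at the level of the geometry? Take the dispersion term to begin with: at B3LYP-D3(BJ)/def2-SVP, in electronic energy, the D3(BJ) dispersion term lowers the barrier, counted from the reactant at its lowest located minimum, by 1.2 kcal/mol. Turning to the basis set, from B3LYP-D3(BJ)/def2-SVP to B3LYP-D3(BJ)/6-31G(d)//B3LYP-D3(BJ)/def2-SVP the barrier, counted from the reactant at its lowest located minimum, moves by 0.5 kcal/mol: the two values count as about the same; both barriers are in electronic energy in the gas phase. With the next level, from B3LYP-D3(BJ)/def2-SVP to M06-2X/def2-TZVP//B3LYP-D3(BJ)/def2-SVP the barrier, counted from the reactant at its lowest located minimum, rises by 2.3 kcal/mol; both barriers are in electronic energy in the gas phase. And for the remaining level, from B3LYP-D3(BJ)/def2-SVP to ωB97X-D/def2-TZVP//B3LYP-D3(BJ)/def2-SVP the barrier, counted from the reactant at its lowest located minimum, rises by 2.4 kcal/mol; both barriers are in electronic energy in the gas phase.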